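Which bonds have to be made and broken between the labelled atoms of this step: `FC(F)(F)[C:9]#[N+:4][O-:6].COC[C:7](C(=O)OC)=[CH2:8]>>COC[C@:7]1(C(=O)OC)[O:6][N:4]=[C:9](C(F)(F)F)[CH2:8]1`?

The step drawn here, read from left to right, is a 1,3-dipolar cycloaddition of a nitrile oxide to an alkene.

What are the two molecules on the left? The nitrile oxide is `FC(F)(F)[C:9]#[N+:4][O-:6]`. Its C9 is triple-bonded to N4, which carries the formal positive charge. O6 is bonded to N4 alone and carries the formal negative charge. A trifluoromethyl group sits on C9.

The alkene is `COC[C:7](C(=O)OC)=[CH2:8]`, with its double bond between C8 and C7. C8 is a methylene end with two hydrogens. C7 carries a methoxymethyl group and a methyl ester group, the latter attached through its carbonyl carbon.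

What stands on the right? The one product is `COC[C@:7]1(C(=O)OC)[O:6][N:4]=[C:9](C(F)(F)F)[CH2:8]1`, a ring of five atoms made up of O6, N4, C9, C8 and C7. It carries no formal charges.

Which bonds are new, and which are gone? Two bonds form: C9-C8 and O6-C7. C8-C7 drops to a single bond. C9-N4 is drawn triple on the left and double on the right. As drawn, no pair of bonded atoms comes apart, so the step has no bond that breaks outright.

Which end of the alkene meets which end of the nitrile oxide? The methylene carbon C8 is bonded to C9, and the substituted carbon C7 is bonded to O6. C7 is a stereocentre in the product, drawn with one configuration.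

One set of geometries, optimised at B3LYP-D3(BJ)/def2-SVP, serves both levels; all energies are electronic energies in the gas phase; each reaction energy is taken between the separate, relaxed molecules of the two sides.

For this step the calculation gives a reaction energy of -48.5 kcal/mol at B3LYP-D3(BJ)/def2-SVP and of -43.8 kcal/mol at B3LYP-D3(BJ)/def2-TZVP, a shift of +4.7 kcal/mol.

Within the class, over 1,539 counted steps, the median shift is +4.4 kcal/mol, with eight of ten between +3.3 kcal/mol and +5.6 kcal/mol; this step is among those counted and lies inside that span.

On a further step of the class, the estimate of the reaction energy at B3LYP-D3(BJ)/def2-TZVP is the value at B3LYP-D3(BJ)/def2-SVP plus 4.4 kcal/mol; the margin is 1.2 kcal/mol, as far as that span reaches from the median; such a margin covers the move from one level to the other and says nothing of the error left at the second.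

This step by the rule: -48.5 kcal/mol plus 4.4 kcal/mol comes to -44.1 kcal/mol; the value computed at B3LYP-D3(BJ)/def2-TZVP is -43.8 kcal/mol; the difference, 0.3 kcal/mol, is inside the margin. This step's reaction energy is better taken from ωB97M-V/def2-TZVP, which on the same geometries gives -56.0 kcal/mol.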